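`C[N+:1](=[CH2:9])[N-:5]C(=O)C(F)(F)F.c1coc(C[C:6]#[CH:4])n1>>C[N:1]1[CH2:9][CH:4]=[C:6](Cc2ncco2)[N:5]1C(=O)C(F)(F)F`

`COC(=O)[N-:5][N+:1](C)=[CH2:9].c1coc(C[C:6]#[CH:4])n1>>COC(=O)[N:5]1[N:1](C)[CH2:9][CH:4]=[C:6]1Cc1ncco1`

One class holds both reactions shown: taken from left to right as drawn, either one is a 1,3-dipolar cycloaddition of an azomethine imine to an alkyne.

The single change between the two structures lies in the group on one carbonyl carbon: the trifluoromethyl member carries a trifluoromethyl group there, the methoxy member a methoxy group. On the left-hand side of each reaction stand two separate molecules. One is the azomethine imine, in which N1 bears a methyl group, a formal positive charge and a double bond to the methylene carbon C9, and is joined to N5, which bears a formal negative charge and the carbonyl carbon. The other is the alkyne common to both members: its terminal carbon C4 is triply bonded to C6, and C6 carries a methylene link to an oxazole ring. The right-hand side of each reaction is one neutral molecule that contains a new five-membered ring. That ring runs through N1, C9, C4, C6 and N5. Two bonds form, C9-C4 and N5-C6. C9-N1 drops to a single bond, and C4-C6 drops from a triple to a double bond. The formal charges on N1 and N5 are gone. The changed group stands on none of the atoms whose bonds change. On both sides the carbonyl carbon stands next to N5, and the group sits on that carbon, one atom further off.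

One definition serves both members: right-hand side less left-hand side, taken between the separate, relaxed molecules of the two sides; a difference of 1.0 kcal/mol or less is too close to call; above that, the lower reaction energy is the more negative or less positive one; the structures of reactants and products were optimised once, in the gas phase, and both media use them; only the medium changes; the reaction energies stay electronic and at B3LYP-D3(BJ)/def2-SVP. The trifluoromethyl member's reaction energy in the gas phase amounts to -65.3 kcal/mol, the methoxy member's to -72.1 kcal/mol: a difference of 6.8 kcal/mol, and the methoxy member lies lower. In a conductor-like polarizable continuum model of acetonitrile the trifluoromethyl member shows a reaction energy of -58.1 kcal/mol, the methoxy member one of -65.4 kcal/mol, so that the methoxy member lies 7.3 kcal/mol lower. The methoxy member's reaction energy less the trifluoromethyl member's equals the energy of an exchange on paper, in which the methoxy member's reaction runs forwards and the trifluoromethyl member's backwards. From the gas phase to the conductor-like model of acetonitrile, +7.2 kcal/mol is the shift of the trifluoromethyl member's reaction energy and +6.7 kcal/mol that of the methoxy member's; the difference was -6.8 kcal/mol and becomes -7.3 kcal/mol: a change of 0.5 kcal/mol. For this class the count runs over 263 pairs, which draw on 257 reactions: 0.6 kcal/mol is the median size of a difference's change, 5.7 kcal/mol that of a reaction energy's shift; in eight pairs out of ten the change is 1.3 kcal/mol or less; a lower member can be named in the gas phase in 197 pairs: in the conductor-like model of acetonitrile the same member is lower in 179, the other in none, and the call is too close in 18; this pair was itself counted for the class. If a further pair from the class is to be judged, estimate the difference in the conductor-like model of acetonitrile by the one in the gas phase; eight times out of ten the two lie within 1.3 kcal/mol; in 179 of the 197 ranked pairs the lower member stays the same; one reaction energy alone shifts by 5.7 kcal/mol in the median, at least double the 0.6 kcal/mol of a difference; agreement between the two settings is counted; the accuracy of the continuum model is a separate matter. This pair's own difference changes by 0.5 kcal/mol between the two settings, within the rule's 1.3 kcal/mol; and the methoxy member keeps the lower reaction energy from the gas phase to the conductor-like model of acetonitrile.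

How often such an estimate holds was counted on some computed cases of the class; for further cases it may hold less often.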